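Let us start with what the drawing gives you, the groups on the reacting atoms: `CC(=O)[C@@H](C)[c:5]1[n:1][s:9][c:8](=O)[o:3]1>>CC(=O)[C@@H](C)[C:5]#[N+:1][S-:9].O=[C:8]=[O:3]`. The left-hand molecule holds a five-membered ring. Its atoms run C5, N1, S9, C8, O3 and back to C5. What sits on them? C5 carries the side chain, whose first carbon bears a hydrogen, a methyl group and an acetyl group, and that carbon is drawn as a stereocentre on both sides of the arrow. C8 carries an exocyclic oxygen and is bonded to S9 and O3. N1 and S9 have no substituents at all.

Now compare the two sides. You find two molecules on the right, `CC(=O)[C@@H](C)[C:5]#[N+:1][S-:9]` and `O=[C:8]=[O:3]`. C5, N1 and S9 stay together as a chain with a positive charge on N1 and a negative charge on S9. C8 leaves with O3 and the exocyclic oxygen. Two bonds break, C5-O3 and S9-C8. On the right, C5-N1 is drawn as a triple bond and C8-O3 as a double bond. The step drawn here, read from left to right, is a loss of carbon dioxide from a 1,3,4-oxathiazol-2-one to a nitrile sulfide.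

What could you say from the structures alone? A forecaster tried it. The forecaster reasoned that opening the ring would cost its delocalisation. It reasoned that the dipole set free would be poorly stabilised. The forecaster judged that the side chain on C5 would act as a plain alkyl group and would push the barrier neither way. From those considerations it arrived at a figure for the barrier. Where should the transition state lie? The forecaster reasoned that the step would be uphill on the electronic surface. It concluded that the transition state should be central. Which bond should give way first? The forecaster argued that S9-C8 would be the longer and weaker of the two. It expected C5-O3 to be the stronger bond, reinforced by lone-pair donation into the ring. It concluded that S9-C8 would lengthen ahead of C5-O3. The forecaster pictured a single transition state with no intermediate, and it expected the second bond to break on the downhill side. That would make the path one stage.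

Now leave the drawing and go to the calculation, walking from the reactant end of the path onward. Unless something else is named, an energy here is an electronic energy at B3LYP-D3(BJ)/def2-SVP in the gas phase, and a barrier is counted from the minimum at the reactant end of the path. By bond order is meant the Wiberg bond order in the IAO basis, by charge the IAO charge.

Where does the top of the climb lie? The transition state comes at 47% of the stretch of the path in which the bonds change. The blind forecast that the transition state would be central does not hold: judged by how far the bond changes have come, the transition state is late. How high is that top? The climb comes out as a 32.1 kcal/mol barrier in electronic energy above the minimum at the reactant end of the path at B3LYP-D3(BJ)/def2-SVP in the gas phase. Beside it stands a 38.9 kcal/mol barrier in electronic energy above the minimum at the reactant end of the path at ωB97M-V/def2-TZVP//B3LYP-D3(BJ)/def2-SVP in the gas phase. As for the height, the blind forecast of 32.0 kcal/mol for the barrier in electronic energy above the minimum at the reactant end of the path at B3LYP-D3(BJ)/def2-SVP in the gas phase came out 0.1 kcal/mol too low, which counts as a hit.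

What about the two breaking bonds at the top itself? C5-O3 is further along than S9-C8 at the transition state. Stand just beyond the top now and read both bonds off the geometry. 51% into the stretch of the path in which the bonds change, the electronic energy at B3LYP-D3(BJ)/def2-SVP in the gas phase stands at 31.9 kcal/mol above the minimum at the reactant end of the path; C5-O3 is 2.09 Å long (bond order 0.22), S9-C8 is 2.21 Å long (0.50).

Which of the two gets through its change sooner? Look at the place on the path where each one stands midway. C5-O3 reaches half of its change at 31% of the stretch of the path in which the bonds change, and S9-C8 reaches half of its change at 49% of that stretch. On the sequence, the blind forecast that S9-C8 would change before C5-O3 along the path does not hold: along the path S9-C8 lags behind C5-O3. And the overall form of the change? The forecast that the path would run in one stage holds: along the path the bonds change in one stage.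

Go on along the path and ask what remains of the two bonds. 98% into the stretch of the path in which the bonds change, the electronic energy at B3LYP-D3(BJ)/def2-SVP in the gas phase stands at 17.4 kcal/mol above the minimum at the reactant end of the path; C5-O3 is 2.54 Å long (bond order 0.01), S9-C8 is 2.68 Å long (0.12). The point at 98% of that stretch is not the path's end: its energy stands 8.5 kcal/mol above the minimum at the product end of the path. The calculation gives a reaction energy in electronic energy between the minima at the two ends of the path at B3LYP-D3(BJ)/def2-SVP in the gas phase that comes to 8.9 kcal/mol.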